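`C[N+:9]([C-:5](c1cc(F)cc(F)c1)[CH:7]=[CH2:3])=[CH2:4]`

The bonds that have to be made and broken, among the atoms C4, C3, C7, C5 and N9, can be read from the reaction as drawn: `C[N+:9]([C-:5](c1cc(F)cc(F)c1)[CH:7]=[CH2:3])=[CH2:4]>>C[N:9]1[C:5](c2cc(F)cc(F)c2)=[CH:7][CH2:3][CH2:4]1`. The step drawn here, read from left to right, is a 1,5-electrocyclisation of a C-vinyl azomethine ylide.

What is the starting molecule? The reactant `[CH2:3]=[CH:7][C-:5](c1cc(F)cc(F)c1)[N+:9](=[CH2:4])C` carries no net charge, but it is drawn with a formal positive charge on N9 and a formal negative charge on C5, and these two atoms are directly bonded. N9 has three carbon neighbours: a methyl group, C5 through a single bond, and the methylene end C4 through a double bond. C5 also has three neighbours: N9, an aryl ring and C7. C7 is the inner carbon of the vinyl group, and C3 is its methylene end.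

Which bond is new? C4-C3 forms. It joins the methylene end on nitrogen to the methylene end of the vinyl group. In the reactant these two carbons are connected only through the chain C4, N9, C5, C7, C3. As drawn, no bond is broken: every connection of the reactant is still there in the product.

Which bonds change their order as drawn? N9-C4 drops to a single bond. C7-C3 drops to a single bond. C5-C7 rises to a double bond. The two formal charges are gone from the drawing of the product.

What do the atoms that take part in these changes bear? C4 and C3 each bear two hydrogens and no other group. C7 bears one hydrogen. C5 bears the aryl ring, a phenyl ring with fluorine atoms at both meta positions. N9 bears the methyl group. The aryl ring and the methyl group stay on the same atoms throughout.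

What is the product? The molecule `C[N:9]1[CH2:4][CH2:3][CH:7]=[C:5]1c1cc(F)cc(F)c1` is drawn without formal charges and has a five-membered ring of one nitrogen and four carbons. Going round it from N9, one meets C5, C7, C3 and C4, and C4 is bonded back to N9.

How far has the new bond come at the saddle point, and where does this step stand among its like?

At B3LYP-D3(BJ)/def2-SVP in the gas phase: electronic energies, counted from the minimum at the reactant end of the path; a bond's progress is the share made of its change in Wiberg bond order between the path's two ends. The barrier comes to 8.3 kcal/mol, the reaction energy to -40.5 kcal/mol. The saddle point has C4-C3 at 2.45 Å (bond order 0.41).

31%: so far the forming bond has come at the saddle point; over 95 steps of the class, computed alike, the median is 31%, and the middle eight tenths run from 30% to 33%: this step lies at that median. Up to a reaction energy of -40.9 kcal/mol, their median, these steps make up the more downhill half, with saddle points at a median of 31%; the other half at 32%: within a point of each other: in this class the two halves do not part; this step is of the less downhill half. The 154 classes computed alike, cut in three by their median reaction energies: in the most downhill third (-108.0 kcal/mol to -35.0 kcal/mol) the classes' saddle points lie at a median of 26%, in the middle third at 39%, in the third at the uphill end (-10.0 kcal/mol to +38.3 kcal/mol) at 51%; this step's class, at -40.9 kcal/mol, is of the first third; for related steps textbooks know this direction, the more downhill the earlier the saddle point, as the Hammond postulate. Eight of ten or more of the steps of this step's class keep within 2 points of its median; allow for as much on a next step of the class.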